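The vinyl member: `C/[CH:4]=[S+:1]/[O-:6].C=CC(=O)[CH:7]=[CH2:3]>>C=CC(=O)[C@@H:7]1[O:6][S:1][C@@H:4](C)[CH2:3]1`

The cyclopropyl member: `C/[CH:4]=[S+:1]/[O-:6].O=C(C1CC1)[CH:7]=[CH2:3]>>C[C@H:4]1[S:1][O:6][C@H:7](C(=O)C2CC2)[CH2:3]1`

Each of the two reactions drawn here, read from left to right, is a 1,3-dipolar cycloaddition of a sulfine (a thiocarbonyl oxide) to an alkene.

What stays the same in both reactions is the sulfine and the reacting part of its partner. In the sulfine, C4 carries a methyl group and one hydrogen and is doubly bonded to S1, and S1 bears O6, with a formal positive charge drawn on S1 and a formal negative charge on O6. The partner in each case is a ketone with a vinyl group on its carbonyl carbon. That vinyl group supplies the double bond C3-C7, with C7 attached to the carbonyl carbon and C3 as the methylene end. Two bonds form, C4-C3 and O6-C7. C4-S1 drops to a single bond, and C3-C7 drops to a single bond. The one group that is changed stands on the carbonyl carbon, which is next to C7, and it lies outside the ring of reacting atoms. In the vinyl member the partner is divinyl ketone, and the group is its second vinyl group; in the cyclopropyl member the partner is cyclopropyl vinyl ketone, and the group is its cyclopropyl ring. Each product is a saturated five-membered ring running C7, O6, S1, C4, C3, with the methyl group on C4 and the ketone carbonyl on C7, drawn as one stereoisomer with stereocentres at C4 and C7.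

The barriers are told in electronic energy, all of them at B3LYP-D3(BJ)/def2-SVP; no lower barrier is named where the two lie within 1.0 kcal/mol; a barrier means, for both members, the height above the separated molecules; no structure is optimised anew in the solvent model: the geometries are the gas-phase ones.

In the gas phase one finds a barrier of 2.7 kcal/mol for the vinyl member and of 4.2 kcal/mol for the cyclopropyl member: the vinyl member has the lower one, by 1.5 kcal/mol.

The vinyl member comes to a barrier of 4.1 kcal/mol in a conductor-like polarizable continuum model of toluene, the cyclopropyl member to one of 5.7 kcal/mol; the gap is 1.6 kcal/mol, and the lower barrier is the vinyl member's.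

Set against the gas phase, the conductor-like model of toluene moves the vinyl member's barrier by +1.4 kcal/mol and the cyclopropyl member's by +1.5 kcal/mol; the cyclopropyl member's barrier less the vinyl member's makes a gap of +1.5 kcal/mol before the change and of +1.6 kcal/mol after, a move of 0.1 kcal/mol.

With 436 pairs of 356 reactions of this class counted, the sizes of the moves have these medians: 1.2 kcal/mol for a barrier, 0.3 kcal/mol for a gap; for eight of ten gaps the move is 0.6 kcal/mol or less; where the gap is called in the gas phase, in 297 pairs, the order holds in the conductor-like model of toluene in 272, turns in none and is too close to call in 25; the count holds this pair too.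

Should a further pair of this class come up, the gap in the gas phase stands for the gap in the conductor-like model of toluene, give or take 0.6 kcal/mol in eight cases of ten; against a gap's 0.3 kcal/mol, a barrier's own median move is 1.2 kcal/mol: twice as much or more; these numbers are on the change of medium alone, not on how true the continuum model is.

With 0.1 kcal/mol, the move of this pair's gap lies within the 0.6 kcal/mol that eight of ten keep; the vinyl member has the lower barrier in the gas phase and in the conductor-like model of toluene alike: the order holds.

How often such an estimate holds was counted on some computed cases of the class; for further cases it may hold less often.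

The def2-SVP basis is too small for the bonds of oxidised sulfur. On the same geometries the more reliable ωB97M-V/def2-TZVP gives gas-phase barriers of 14.2 kcal/mol for the vinyl member and 15.7 kcal/mol for the cyclopropyl member.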